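Student: How do these two molecules become a ring, and how high is the barrier on the way?

Tutor: Let us take it slowly, and start with the bonds. Two bonds have to be made in `CC[C:9]#[N+:3][CH2-:6].C[C:8]#[C:5]c1ccc(C#N)cc1>>CC[C:9]1=[N:3][CH2:6][C:5](c2ccc(C#N)cc2)=[C:8]1C`: C9-C8 and C6-C5. None is marked as breaking.

Read the left partner atom by atom. C9, N3 and C6 are joined in that order. C9 is triple-bonded to N3 and carries an ethyl group. N3 bears a positive formal charge, and C6 is a methylene end with a negative formal charge. C6-N3 is drawn as a single bond.

Now the right partner. Its triple bond is C8-C5. C8 carries a methyl group, and C5 carries a benzene ring with a cyano group on it.

On the right of the arrow, C9 is bonded to C8 and C6 to C5, so the chain of the first partner and the triple bond of the second are tied up at both ends. The product holds a new ring of five atoms. C8-C5 is drawn there as a double bond, and C9 is double-bonded to N3. C5 keeps its benzene ring, C8 its methyl group and C9 its ethyl group. Both formal charges are gone from the drawing.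

The step drawn here, read from left to right, is a 1,3-dipolar cycloaddition of a nitrile ylide to an alkyne.

With the structures read, we can follow the path from the two partners toward the ring, and for that we need the conventions. The level is B3LYP-D3(BJ)/def2-SVP in the gas phase, the energies are given in electronic energy and a barrier is counted from the complex of the two partners, unless something else is named. The bond orders are of Wiberg's kind, in the IAO basis and the charges are IAO charges.

Look at C9 and C8 on one side and at C6 and C5 on the other, the atoms of the two new bonds. In the calculation, at 3% of the stretch of the path in which the bonds change, the electronic energy at B3LYP-D3(BJ)/def2-SVP in the gas phase is 8.7 kcal/mol above the complex of the two partners, with C9-C8 at 2.62 Å (bond order 0.08), C6-C5 at 2.99 Å (0.04).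

Where does the transition state lie on this path? 29% of the stretch of the path in which the bonds change lies before the transition state. Judged by how far the bond changes have come at the transition state, 18% on average (under 40% early, over 60% late), the transition state is early; the per cent of the stretch says where it lies on the way, which is another measure.

How high does the path stand at the transition state? The calculation finds a barrier that comes to 11.3 kcal/mol in electronic energy above the complex of the two partners at B3LYP-D3(BJ)/def2-SVP in the gas phase. Beside it stands a barrier that comes to 13.5 kcal/mol in electronic energy above the complex of the two partners at ωB97M-V/def2-TZVP//B3LYP-D3(BJ)/def2-SVP in the gas phase. The path runs in one stage.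

Stay with C9-C8 and C6-C5, the two new bonds of the ring. Along the computed path, at 77% of the stretch of the path in which the bonds change, the electronic energy at B3LYP-D3(BJ)/def2-SVP in the gas phase is 27.8 kcal/mol below the complex of the two partners, with C9-C8 at 1.74 Å (bond order 0.88), C6-C5 at 1.98 Å (0.73).

The path goes on beyond the point at 77% of that stretch: the energy there is still 55.9 kcal/mol above the minimum at the product end of the path. The step as computed has a reaction energy of -83.7 kcal/mol in electronic energy between the minima at the two ends of the path at B3LYP-D3(BJ)/def2-SVP in the gas phase.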